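At the reactant end of the path the bonds are those on the left of this reaction: `CC/[C:4](C)=[S+:3]/[O-:6].N#C[C:1]#[C:5]C#N>>CC[C@@:4]1(C)[S:3][O:6][C:5](C#N)=[C:1]1C#N`. The step drawn here, read from left to right, is a 1,3-dipolar cycloaddition of a sulfine (a thiocarbonyl oxide) to an alkyne.

Which bonds have to change on the way across? The drawing settles that. In the sulfine, C4 carries a methyl group and an ethyl group and is double-bonded to S3. S3 bears a formal positive charge and is joined to O6, which bears a formal negative charge. In the alkyne, C1 and C5 are held by a triple bond, and each of the two carbons carries a cyano group. On the right of the arrow stands a ring of five atoms. Going round it from C4, one meets S3, O6, C5 and C1, and then C4 again. The methyl and ethyl groups are still on C4, and the cyano groups are still on C5 and C1. The chain C4, S3, O6 has two ends, and these are the atoms that meet the alkyne carbons: C4 meets C1, and O6 meets C5. Two bonds form: C4-C1 and O6-C5. C4-S3 drops to a single bond, and C1-C5 drops to a double bond. S3-O6 is drawn as a single bond on both sides.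

Where along the path does the transition state stand? The answer needs a yardstick for the bonds and for the energy. Bond orders are Wiberg bond orders in the IAO basis. The level is B3LYP-D3(BJ)/def2-SVP in the gas phase and the energies are given in electronic energy, unless something else is named; a barrier is counted from the complex of the two partners. In the calculation the reacting atoms form a ring of five atoms at the transition state: C4, S3, O6, C5 and C1. The transition state comes at 38% of the stretch of the path in which the bonds change. Judged by how far the bond changes have come, the transition state is early.

What do the two forming bonds look like at that place? The eye goes to the gaps between C4 and C1 and between O6 and C5, the two pairs of atoms that are bonded in the ring as drawn. 38% into the stretch of the path in which the bonds change, the electronic energy at B3LYP-D3(BJ)/def2-SVP in the gas phase stands at 16.0 kcal/mol above the complex of the two partners; C4-C1 is 2.54 Å long (bond order 0.21), O6-C5 is 1.81 Å long (0.48).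

How high does the path climb to reach this point? The climb comes out as a 16.0 kcal/mol barrier in electronic energy above the complex of the two partners at B3LYP-D3(BJ)/def2-SVP in the gas phase. Beside it stands a 21.6 kcal/mol barrier in electronic energy above the complex of the two partners at ωB97M-V/def2-TZVP//B3LYP-D3(BJ)/def2-SVP in the gas phase.

How many stages does the path have? The path runs in one stage.

Do C4-C1 and O6-C5 change together or one after the other? The place to read this is the stretch in which the bonds change, taken bond by bond. C4-C1 is half changed at 60% of the stretch of the path in which the bonds change, and O6-C5 is half changed at 42% of that stretch.

What has become of the two pairs of atoms at the close of that stretch? The same distances are the ones to read again: C4 with C1 and O6 with C5. 99% into the stretch of the path in which the bonds change, the electronic energy at B3LYP-D3(BJ)/def2-SVP in the gas phase stands at 28.2 kcal/mol below the complex of the two partners; C4-C1 is 1.63 Å long (bond order 0.91), O6-C5 is 1.37 Å long (1.06). The point at 99% of that stretch is not the path's end: its energy stands 21.3 kcal/mol above the minimum at the product end of the path. The step has a reaction energy in electronic energy between the minima at the two ends of the path at B3LYP-D3(BJ)/def2-SVP in the gas phase that comes to -49.5 kcal/mol. The def2-SVP basis is too small for the bonds of oxidised sulfur. On the same geometries the more reliable ωB97M-V/def2-TZVP gives this step a reaction energy of -47.1 kcal/mol.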